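Around the reacting atoms of `C/N=[C:5](\N)[C:3](N)(N)[C-:2]=[NH2+:6]>>C/N=[C:5](\N)[C:2]([NH2:6])=[C:3](N)N` the drawing shows two amino groups on C3, an amino group and a nitrogen bearing a methyl group on C5, and two hydrogens on N6. A carbon-carbon bond forms, a carbon-carbon bond breaks, a carbon-carbon single bond becomes a double bond and a carbon-nitrogen double bond becomes a single bond: this pattern the step shares with the other members of its class, steps that start from one molecule, all from a public data set, all recomputed alike. In the steps of one class the same bonds change and the same ones share an atom; the members have at most 10 non-hydrogen atoms. The reactant is a single open-chain molecule, and its C5 is double-bonded to that methyl-bearing nitrogen. C3 is a saturated carbon with four single bonds, to C2, to C5 and to its two amino nitrogens. C2 has only two neighbours, C3 and N6, and is drawn with a formal negative charge; N6 is double-bonded to it and is drawn with the formal positive charge, so the molecule as a whole is neutral. In this step C5-C3 breaks and C5-C2 forms, which carries C5 with its two nitrogens from C3 to the neighbouring carbon. C2-N6 drops to a single bond and C2-C3 rises to a double bond. At the saddle point C5, C2 and C3 make a three-membered ring, with N6 outside it. The product is an uncharged open chain: across its new double bond, C2 bears C5 and the amino group N6, and C3 bears two amino groups. On geometries from B3LYP-D3(BJ)/def2-SVP throughout: electronic energies in the gas phase, with barriers from the minimum at the reactant end of the path. The barrier of this step: 27.1 kcal/mol at B3LYP-D3(BJ)/def2-SVP; 29.3 kcal/mol at ωB97M-V/def2-TZVP; the move, +2.2 kcal/mol. The class's own record, 137 steps computed alike: a median move of +3.5 kcal/mol, eight of ten from +1.8 kcal/mol to +5.4 kcal/mol: this step lies inside that span. For a next step computed alike expect the barrier at ωB97M-V/def2-TZVP within 1.9 kcal/mol of its barrier at B3LYP-D3(BJ)/def2-SVP plus the class's median: it held in eight of ten or more of these steps. If nothing is added, this step's barrier at B3LYP-D3(BJ)/def2-SVP is 2.2 kcal/mol off the one at ωB97M-V/def2-TZVP; once the median is added the distance is 1.3 kcal/mol (the sum: 30.6 kcal/mol): within the allowance. This step belongs to the 137 steps counted.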